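What exactly is "the barrier" of this step, when I keep seeing several numbers for one saddle point?

Good question, and the answer begins with the molecule, before any energy. Here is the step as drawn: `C[Si](C)(C)Cc1cn[c:1]([N:3]=[N+:9]=[N-:6])[n:7]c1>>C[Si](C)(C)Cc1cn[c:1]2[n:3][n:9][n:6][n:7]2c1`. On the left, the azide chain N3, N9, N6 hangs on C1. C1 is bonded to two ring nitrogens, and one of them is N7. The trimethylsilylmethyl group stands on the ring carbon across from C1, with its methylene end on that ring. N9 carries the formal positive charge and N6, the terminal atom of the chain, the formal negative charge. On the right, N7-N6 is a new bond, and that closes a ring. The product has a five-membered ring fused to a six-membered ring, and the silicon group is untouched. The step drawn here, read from left to right, is an azide-tetrazole ring closure.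

So the open points are these. How high is the saddle point on the way from the open chain to the closed ring? Does that height move when the same geometries are evaluated at another level? Does it move when a continuum surrounds the molecule? And where does the energy end up once N7-N6 stands?

A barrier is a difference of two energies, and its number depends on how those energies are obtained. So every number needs its setting beside it. For our step, what follows is electronic energy at ωB97M-V/def2-TZVP on geometries from B3LYP-D3(BJ)/def2-SVP in the gas phase wherever nothing else is named, with each barrier counted from the reactant at its lowest located minimum. On that footing the saddle point of this step has a barrier in electronic energy above the reactant at its lowest located minimum at ωB97M-V/def2-TZVP//B3LYP-D3(BJ)/def2-SVP in the gas phase that comes to 23.8 kcal/mol.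

Now keep the geometries as they are and change only the method that evaluates the energy. The barrier in electronic energy above the reactant at its lowest located minimum in the gas phase, always with the saddle point and the minima on both sides as optimised at B3LYP-D3(BJ)/def2-SVP, comes to 24.6 kcal/mol at B3LYP-D3(BJ)/def2-SVP, 26.4 kcal/mol at M06-2X/6-311+G(d,p), 25.1 kcal/mol at M06-2X/6-31G(d), 25.9 kcal/mol at ωB97X-D/def2-SVP and 23.8 kcal/mol at ωB97M-V/def2-TZVP. You can also read each of these against the method that produced the geometries. In electronic energy in the gas phase, the change from B3LYP-D3(BJ)/def2-SVP to M06-2X/6-31G(d)//B3LYP-D3(BJ)/def2-SVP moves the barrier, counted from the reactant at its lowest located minimum, by 0.5 kcal/mol, which counts as about the same. Next, in electronic energy in the gas phase, the change from B3LYP-D3(BJ)/def2-SVP to M06-2X/6-311+G(d,p)//B3LYP-D3(BJ)/def2-SVP raises the barrier, counted from the reactant at its lowest located minimum, by 1.8 kcal/mol. Then, in electronic energy in the gas phase, the change from B3LYP-D3(BJ)/def2-SVP to ωB97X-D/def2-SVP//B3LYP-D3(BJ)/def2-SVP raises the barrier, counted from the reactant at its lowest located minimum, by 1.3 kcal/mol.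

The remaining question is the surrounding medium, and the calculation treats it in four settings. Going from the gas phase to a conductor-like polarizable continuum model of toluene at B3LYP-D3(BJ)/def2-SVP, in electronic energy, lowers the barrier, counted from the reactant at its lowest located minimum, by 1.1 kcal/mol. In the second setting, going from the gas phase to the SMD (solvation model based on density) continuum model of toluene at B3LYP-D3(BJ)/def2-SVP, in electronic energy, lowers the barrier, counted from the reactant at its lowest located minimum, by 1.8 kcal/mol. In the third, going from the gas phase to a conductor-like polarizable continuum model of acetonitrile at B3LYP-D3(BJ)/def2-SVP, in electronic energy, lowers the barrier, counted from the reactant at its lowest located minimum, by 2.3 kcal/mol. In the fourth, going from the gas phase to the SMD (solvation model based on density) continuum model of acetonitrile at B3LYP-D3(BJ)/def2-SVP, in electronic energy, lowers the barrier, counted from the reactant at its lowest located minimum, by 3.2 kcal/mol.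

That leaves the end of the path. The step has a reaction energy of 5.3 kcal/mol in electronic energy between the minima at the two ends of the path at B3LYP-D3(BJ)/def2-SVP in the gas phase. It has a reaction energy of -0.1 kcal/mol in electronic energy between the minima at the two ends of the path at ωB97M-V/def2-TZVP//B3LYP-D3(BJ)/def2-SVP in the gas phase.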